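What has to happen to the bonds in this step, `CO[B:9](OC)[CH2:5]/[CH:8]=[CH:2]/Cl.FC(F)[CH:4]=[O:6]>>CO[B:9](OC)[O:6][C@H:4](C(F)F)[C@@H:2](Cl)[CH:8]=[CH2:5]`?

As drawn, from left to right, this step is an allylboration of an aldehyde. Start with the bonds that have to be made and broken. Two bonds form: C2-C4, which joins the two molecules carbon to carbon, and B9-O6, which joins them boron to oxygen. One bond breaks: C5-B9, the link that holds boron to its carbon chain. Three further bonds change order. C8-C5 rises to a double bond, C2-C8 drops to a single bond, and O6-C4 drops to a single bond.

Now look at what these atoms carry. In the boron compound, `CO[B:9](OC)[CH2:5]/[CH:8]=[CH:2]/Cl`, B9 bears two methoxy groups and the methylene carbon C5. C5 is bonded to C8, and C8 is doubly bonded to C2, which bears a chlorine at the opposite end of the three-carbon chain from boron. As drawn, the chlorine and C5 stand trans across that double bond. In the aldehyde, `FC(F)[CH:4]=[O:6]`, C4 and O6 make up the carbonyl group, and C4 bears a hydrogen and a difluoromethyl group. At the saddle point the reacting atoms B9, O6, C4, C2, C8 and C5 form a ring of six atoms, a chair.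

The product, `[CH2:5]=[CH:8][C@H:2](Cl)[C@H:4]([O:6][B:9](OC)OC)C(F)F`, is an open chain. In it, B9 bears three oxygens: O6 and those of the two methoxy groups. C4 now bears O6, its hydrogen, the difluoromethyl group and C2, while C2 bears the chlorine, a hydrogen, C4 and a vinyl group made of C8 and C5. Both C2 and C4 are stereocentres as drawn.

Counted from the complex of the two partners: electronic energies, gas phase, geometries from B3LYP-D3(BJ)/def2-SVP throughout. From the separated molecules this step's barrier at B3LYP-D3(BJ)/def2-SVP reads -2.1 kcal/mol: the minus sign means that the saddle point lies below them; they first bind to a complex 10.8 kcal/mol below them, and from that complex the barriers here are counted. One caution: in a basis of this size each partner borrows the other's basis functions once the two are close, which lowers the complex and the transition state by a few kcal/mol against the separated molecules (basis-set superposition). 8.7 kcal/mol at B3LYP-D3(BJ)/def2-SVP, 12.1 kcal/mol at ωB97M-V/def2-TZVP: this step's barrier moves by +3.4 kcal/mol between the two. Its class, 112 steps computed alike, has a median of +3.5 kcal/mol for that change, with eight of ten from +2.6 kcal/mol to +4.8 kcal/mol: this step lies inside that span. In eight of ten or more of these steps the class's median, added to the barrier at B3LYP-D3(BJ)/def2-SVP, gave the barrier at ωB97M-V/def2-TZVP to within 1.3 kcal/mol: on a next step of the class computed alike allow for that much. For this step the sum is 12.2 kcal/mol and the barrier at ωB97M-V/def2-TZVP 12.1 kcal/mol: 0.1 kcal/mol apart, within the allowance; with nothing added the two barriers lie 3.4 kcal/mol apart; this step is one of the 112 steps counted.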